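What barrier does the step `C=[C:7](O[N:6](C)[C:2](C)=O)[NH2:5]>>C=[C:7]1O[N:6]1C.C[C:2](=O)[NH2:5]` have, and what does its transition state look like?

At first sight the forecaster pictured a concerted four-center exchange. The acetyl carbon C2 would pass from N6 to N5, and N6 would close onto C7. As drawn, the oxygen bridges C7 and N6. C7 also carries N5 and a methylene end, and N6 carries a methyl group and the acetyl carbon C2. The bonds N6-C7 and C2-N5 form, while C7-N5 and N6-C2 break. The products are the amide `CC(N)=O` and the three-membered ring `C=[C:7]1O[N:6]1C`, in which C7, the oxygen and N6 form the ring and C7 keeps its exocyclic double bond.

The forecaster reasoned that forming one amide from another would be roughly neutral. It reasoned that the small ring with its exocyclic double bond would cost a great deal of energy. It thought that the lone pair on N6 would have to be withdrawn from the carbonyl to make the new bond. The balance should therefore be clearly uphill. The forecaster argued that an exchange with two bonds breaking and two forming in a tight ring would suffer from poor orbital overlap. The forecaster assumed that help from N5 as a nucleophile toward the carbonyl carbon would be outweighed by the cost of the new small ring. The forecaster reasoned that the uphill balance would push the transition state toward the products. The forecaster concluded that the saddle point would be late. N6-C2 should be well stretched, and N6-C7 should be largely formed.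

The energies come next. Barriers are counted from the minimum at the reactant end of the path; unless something else is named they are given in electronic energy, in the gas phase, at ωB97M-V/def2-TZVP//B3LYP-D3(BJ)/def2-SVP. For the balance of the step, the calculation has a reaction energy of 25.8 kcal/mol in electronic energy between the minima at the two ends of the path at ωB97M-V/def2-TZVP//B3LYP-D3(BJ)/def2-SVP in the gas phase. The climb comes out as a barrier in electronic energy above the minimum at the reactant end of the path at ωB97M-V/def2-TZVP//B3LYP-D3(BJ)/def2-SVP in the gas phase that comes to 77.6 kcal/mol. The blind forecast of 52.0 kcal/mol for the barrier in electronic energy above the minimum at the reactant end of the path at ωB97M-V/def2-TZVP//B3LYP-D3(BJ)/def2-SVP in the gas phase was 25.6 kcal/mol too low.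

Now the geometry. The bond that closes the small ring shows N6-C7 measuring 1.69 Å at the transition state, against N6-C7 measuring 1.38 Å at the product end of the path. The blind forecast of 1.70 Å for N6-C7 at the transition state was 0.01 Å too long, which counts as a hit. The bond that N6 gives up has N6-C2 measuring 1.40 Å at the reactant end of the path and N6-C2 measuring 2.36 Å at the transition state. The forecast of 1.95 Å for N6-C2 was 0.41 Å too short. The two bonds at N5 complete the ring, with C2-N5 measuring 1.52 Å and C7-N5 measuring 1.60 Å.

How far has each bond come? By bond order is meant the Wiberg bond order in the IAO basis, by charge the IAO charge, at B3LYP-D3(BJ)/def2-SVP. Around N6 the optimised structure has an N6-C2 bond order of 0.12 at the transition state and an N6-C7 bond order of 0.52. Around N5 there stand a C2-N5 bond order of 0.84 and a C7-N5 bond order of 0.73. N5 carries a charge of -0.50 e on N5 at the reactant end of the path and a charge of -0.27 e on N5 at the transition state. N6 carries a charge of -0.05 e on N6 at the reactant end of the path and a charge of -0.26 e on N6 at the transition state. N6-C2 stands at 90% of its change in bond order, and N6-C7 stands at 51% of its change in bond order. C2-N5 stands at 69% of its change in bond order, and C7-N5 stands at 36% of its change in bond order. As for the sequence, along the path N6-C7 lags behind N6-C2, and along the path C2-N5 changes before C7-N5. The four forming and breaking bonds have made 61% of their change in bond order on average at the transition state, with a synchronicity of 0.81 at the transition state. The blind forecast that the transition state would be late holds: the saddle point is late.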